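How high is the barrier when a quinoline has to swing past a pyrrole loaded with bromine? Here is our molecule on the board: `[Br:7][c:8]1[c:10]([cH:5]cc2ncccc12)-[n:4]1[c:1]([Br:6])c(Br)c(Br)[c:9]1[Br:3]`. OrbMol v2 (a neural network potential) gave energies and structures. We read a pyrrole ring with a bromine on every carbon, and its nitrogen, N4, is bonded to C10 in the carbocyclic ring of a quinoline. The quinoline nitrogen lies in the other ring of the fused pair, away from the moving part, and the bond we put our finger on is N4-C10. No bond forms or breaks: this is a biaryl-type turn through the plane. Now we walk around that bond. C9 and C1 are bonded to N4, while C8 and C5 are bonded to C10, and C8 is also bonded to a ring-fusion carbon. Of the four atoms beside the axis, C8 bears a bromine, C5 bears a hydrogen, C9 bears a bromine and C1 bears a bromine. We follow the labels on the board: Br3 hangs on C9, Br6 on C1 and Br7 on C8, and we write H5 for the hydrogen on C5.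

The drawing leaves us several questions. Which atoms have to pass which? How far do the ring planes swing from their starting angle? How tight do the contacts get on each edge? Does the axis bond stretch, and do the angles around C10 open? Do start and end lie level, and what about a turn in the other sense?

We take the shape first. At the top C9 faces C5 and C1 faces C8. The angle between the two ring planes is about 90° at the outset, 16° at the top and about 90° at the finish, and at the top the torsion angle C9-N4-C10-C8 comes to -179°. On the edge where C9 faces C5, the closest contact at the top is Br3···H5 at 2.45 Å, and at the top, where C1 meets C8, Br6···Br7 is down to 3.19 Å. At the outset N4-C10 is 1.42 Å, at the top 1.45 Å, at the finish 1.42 Å, and at the outset the angle N4-C10-C8 is 121°, at the top 130°, at the finish 121°. A turn in the opposite sense is equivalent in the drawing, as one ring is symmetric about the axis, and was not computed. We turn now to the energies of these geometries, and we fix our reference on the board. Numbers mean gas-phase electronic energy, measured from the first minimum, unless noted. For the turn we write down a barrier of 45.2 kcal/mol in electronic energy. A single initial conformer underlies the barrier. Adding thermal terms, we get a free energy barrier of 45.8 kcal/mol at 298 K (low modes treated after Grimme). The end minus the start comes to 0.0 kcal/mol in electronic energy, and the two count as level, and in free energy at 298 K, the end minus the start is 0.0 kcal/mol. The potential approximates ωB97M-V with def2-TZVPD.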